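What does "the barrier" of this step mean, when it can be quoted as so many different numbers?

Let us start with the structures and build up from there. In `CCC=[C:8]=[O:2]` an ethyl group sits on the carbon next to C8, and C8 carries O2 through a double bond. In `O=[C:6]=[CH:4]C(F)(F)F` the trifluoromethyl group sits on C4, and C4 is joined to C6, which carries a carbonyl oxygen. The bonds that form are C4-C8 and C6-O2. The product `CC/C=C1/OC(=O)[C@H]1C(F)(F)F` has a four-membered ring.

As drawn, from left to right, this step is a [2+2] cycloaddition of two ketenes to a 4-alkylidene beta-lactone (the diketene type).

A blind forecaster reasoned that the trifluoromethyl group on C4 would lower the nucleophilicity of C4 and slow the bond formation there. It judged that the ethyl group would act as a mild donor and slightly lower the electrophilicity of C8. Both effects should push the barrier up against the simplest ketene pair. The forecaster expected a clearly downhill reaction because stronger sigma bonds should replace two cumulene pi bonds. It expected the carbon bearing the trifluoromethyl group to moderate that gain.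

One convention comes first: energies are given in electronic energy at ωB97M-V/def2-TZVP//B3LYP-D3(BJ)/def2-SVP in the gas phase, unless something else is named, and a barrier is counted from the separated molecules. On that footing the calculation places the saddle point at a barrier of 30.9 kcal/mol in electronic energy above the separated molecules at ωB97M-V/def2-TZVP//B3LYP-D3(BJ)/def2-SVP in the gas phase. The blind forecast of 27.0 kcal/mol for the barrier in electronic energy above the separated molecules at ωB97M-V/def2-TZVP//B3LYP-D3(BJ)/def2-SVP in the gas phase was 3.9 kcal/mol too low. Across the whole step it finds a reaction energy in electronic energy between the separate, relaxed molecules of the two sides at ωB97M-V/def2-TZVP//B3LYP-D3(BJ)/def2-SVP in the gas phase that comes to -29.0 kcal/mol. The blind forecast of -24.0 kcal/mol for the reaction energy in electronic energy between the separate, relaxed molecules of the two sides at ωB97M-V/def2-TZVP//B3LYP-D3(BJ)/def2-SVP in the gas phase was 5.0 kcal/mol too high.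

Now let us change the kind of energy while the saddle point stays the same. Zero-point energy is the vibrational energy that a molecule keeps even at absolute zero. Including it brings a barrier of 32.2 kcal/mol in electronic energy with zero-point energy above the separated molecules at ωB97M-V/def2-TZVP//B3LYP-D3(BJ)/def2-SVP in the gas phase. Enthalpy comes next, with a barrier of 31.4 kcal/mol in enthalpy above the separated molecules at ωB97M-V/def2-TZVP//B3LYP-D3(BJ)/def2-SVP in the gas phase. Turning to free energy brings a barrier of 45.6 kcal/mol in free energy (harmonic, 1 atm) above the separated molecules at ωB97M-V/def2-TZVP//B3LYP-D3(BJ)/def2-SVP in the gas phase. Going from electronic energy to free energy (harmonic, 1 atm) at B3LYP-D3(BJ)/def2-SVP in the gas phase raises the barrier, counted from the separated molecules, by 14.6 kcal/mol. Treating the low modes after Grimme brings a barrier of 45.9 kcal/mol in free energy (low modes after Grimme, 1 atm) above the separated molecules at ωB97M-V/def2-TZVP//B3LYP-D3(BJ)/def2-SVP in the gas phase. Keeping the harmonic treatment and changing the standard state gives a barrier of 43.7 kcal/mol in free energy (harmonic, 1 M) above the separated molecules at ωB97M-V/def2-TZVP//B3LYP-D3(BJ)/def2-SVP in the gas phase. Using the Grimme treatment with that standard state gives a barrier of 44.0 kcal/mol in free energy (low modes after Grimme, 1 M) above the separated molecules at ωB97M-V/def2-TZVP//B3LYP-D3(BJ)/def2-SVP in the gas phase.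

Next, hold the structures fixed and change the method: keeping the structures of the saddle point and of the minima on both sides as B3LYP-D3(BJ)/def2-SVP gave them, the barrier in electronic energy above the separated molecules in the gas phase is 25.7 kcal/mol at B3LYP-D3(BJ)/def2-SVP, 24.0 kcal/mol at B3LYP-D3(BJ)/6-31G(d), 30.5 kcal/mol at B3LYP-D3(BJ)/def2-TZVP, 26.5 kcal/mol at PBE0-D3(BJ)/def2-TZVP and 30.9 kcal/mol at ωB97M-V/def2-TZVP. Read one at a time, going from B3LYP-D3(BJ)/def2-SVP to B3LYP-D3(BJ)/6-31G(d)//B3LYP-D3(BJ)/def2-SVP, in electronic energy in the gas phase, lowers the barrier, counted from the separated molecules, by 1.7 kcal/mol. Staying with that functional, going from B3LYP-D3(BJ)/def2-SVP to B3LYP-D3(BJ)/def2-TZVP//B3LYP-D3(BJ)/def2-SVP, in electronic energy in the gas phase, raises the barrier, counted from the separated molecules, by 4.8 kcal/mol. Changing the functional as well, going from B3LYP-D3(BJ)/def2-SVP to PBE0-D3(BJ)/def2-TZVP//B3LYP-D3(BJ)/def2-SVP, in electronic energy in the gas phase, moves the barrier, counted from the separated molecules, by 0.8 kcal/mol, which counts as about the same.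

Solvent comes last, with two continuum treatments for each of two solvents. Going from the gas phase to a conductor-like polarizable continuum model of acetonitrile at B3LYP-D3(BJ)/def2-SVP, in electronic energy, lowers the barrier, counted from the separated molecules, by 5.2 kcal/mol. Then, going from the gas phase to the SMD (solvation model based on density) continuum model of acetonitrile at B3LYP-D3(BJ)/def2-SVP, in electronic energy, lowers the barrier, counted from the separated molecules, by 5.4 kcal/mol. For the other solvent, going from the gas phase to a conductor-like polarizable continuum model of toluene at B3LYP-D3(BJ)/def2-SVP, in electronic energy, lowers the barrier, counted from the separated molecules, by 2.6 kcal/mol. Finally, going from the gas phase to the SMD (solvation model based on density) continuum model of toluene at B3LYP-D3(BJ)/def2-SVP, in electronic energy, lowers the barrier, counted from the separated molecules, by 1.6 kcal/mol.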